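Let me read the reactant atom by atom: `[H]/N=[C:6](\[NH2:8])[CH2:9][N:7]=[O:2]`. A methylene carbon, C9, sits in the middle. On one side it carries the amidine carbon C6, which bears an imine nitrogen and an amino nitrogen, N8. On the other side it carries the nitroso group, with N7 double-bonded to O2. Two channels share this one reactant.

I take channel 1: `[H]/N=[C:6](\N)[CH2:9][N:7]=[O:2]>>[H]/N=[C:6](\N)[N+:7]([O-:2])=[CH2:9]`. I read off the changes. C6-N7 forms and C9-C6 breaks. N7-O2 drops to a single bond and C9-N7 rises to a double bond. In the product C6 sits on N7, N7 carries a formal plus charge and O2 carries a formal minus charge.

Now channel 2: `[H]/N=[C:6](/C[N:7]=[O:2])[NH2:8]>>[H]/N=[C:6]1/C[N:7]([NH2:8])[O:2]1`. C6-N8 breaks, and N8-N7 and C6-O2 form. N7-O2 drops to a single bond. The product has a ring of four atoms as drawn: C6, the methylene carbon, N7 and O2. The amino group stands on N7 and the imine stands outside the ring. I count once more. Channel 1 forms one bond and breaks one. Channel 2 forms two and breaks one.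

What would one expect from these drawings alone? The forecaster thought that channel 1 would be a simple shift. It reasoned that the two nitrogen lone pairs on the migrating carbon should help the bridging centre. It expected that the nitroso nitrogen would be a good acceptor for the migrating group. The forecaster argued that C6-N8 would be hard to break. It judged that the new bond between the two nitrogens would be weak. It expected a highly reorganised transition state for channel 2. It thought that the four-membered ring of that product would offer little relief. The forecaster reasoned that channel 1 would have the lower barrier, and it guessed how wide the gap would be.

The energies now. The energies are the RGD1 data set's own, at B3LYP-D3/TZVP; the set assigned each saddle point to its reaction with a trained classifier and reports no path followed from any of them at a DFT level; bond orders and charges are ours, at B3LYP-D3(BJ)/def2-SVP on the data set's geometries. Barriers are counted from the reactant as the data set optimised it on its own; unless something else is named they are given in electronic energy, in the gas phase, at B3LYP-D3/TZVP. The blind forecast that channel 1 would have the lower barrier holds: the barrier in electronic energy at B3LYP-D3/TZVP in the gas phase (above the reactant as the data set optimised it on its own) on channel 1, 49.9 kcal/mol, is lower than that on channel 2, 77.4 kcal/mol. On the distance between the two: the blind forecast of 18.0 kcal/mol for the gap by which channel 1 would lie below the other, both barriers taken in electronic energy at B3LYP-D3/TZVP in the gas phase (above the reactant as the data set optimised it on its own), came out 9.5 kcal/mol too small. Channel 1 has the lower barrier of the two channels told here, and the barrier in electronic energy at B3LYP-D3/TZVP in the gas phase (above the reactant as the data set optimised it on its own) of channel 2 lies 27.5 kcal/mol above that of channel 1.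

I want the saddle points themselves. I begin with channel 1. Three of its four labelled atoms form a ring there, and a changing bond lies outside that ring. I look at the bonds that form and break and find lengths of 1.80 Å for C6-N7 and 1.99 Å for C9-C6 at the transition state of channel 1. A definition comes in here: by bond order is meant the Wiberg bond order in the IAO basis, at B3LYP-D3(BJ)/def2-SVP on the data set's geometries. On how far each has come: C6-N7 has made 49% of its change in bond order at the transition state of channel 1, and C9-C6 has made 59% of its change in bond order.

Channel 2 next. At its saddle point C6, N7, O2 and N8 form a ring of four atoms. Three forming or breaking bonds belong to that ring and I measure each of them. I find lengths of 1.53 Å for N8-N7 and 2.19 Å for C6-O2 and 1.87 Å for C6-N8 at the transition state of channel 2. Their shares of change: N8-N7 has made 85% of its change in bond order, C6-N8 has made 57% of its change in bond order, and C6-O2 has made 25% of its change in bond order. I rank them. N8-N7 is further along than C6-N8 at the transition state of channel 2, and at the transition state of channel 2, C6-N8 is further along than C6-O2.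

Where does each saddle point stand between its two sides? The transition state is central in both channels.

Now the two product sides. The reaction energy in electronic energy at B3LYP-D3/TZVP in the gas phase (between the molecules of the two sides, each as the data set optimised it on its own) on channel 1, -7.2 kcal/mol, is lower than that on channel 2, 16.3 kcal/mol.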